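`[CH:2]#[N+:6][CH2-:1].C[C:8]#[C:4]c1ccccc1F>>C[C:8]1=[C:4](c2ccccc2F)[CH:2]=[N:6][CH2:1]1`

`C[C:2]#[N+:6][CH2-:1].C[C:8]#[C:4]c1ccccc1F>>C[C:2]1=[N:6][CH2:1][C:8](C)=[C:4]1c1ccccc1F`

Taken from left to right as drawn, the one reaction is a 1,3-dipolar cycloaddition of a nitrile ylide to an alkyne and so is the other.

The single change between the two reactions is the group on C2: a hydrogen atom in the hydrogen member, a methyl group in the methyl member. On the left-hand side of each stand two molecules. One is the nitrile ylide, with C2 at its nitrile end, C1 as its methylene end and N6 between them, N6 carrying the positive formal charge and C1 the negative one. The other is the same alkyne in both members, with a methyl group on C8 and an ortho-fluorophenyl group on C4. On the right-hand side of each stands one neutral molecule with a five-membered ring holding one nitrogen atom. It has two bonds that the left-hand side lacks, C2-C4 and C1-C8. No bond is gone outright: C4-C8, triple on the left, is a double bond in the ring, and the carbon-nitrogen triple bond of the ylide is a double bond there too. The group that differs stands on C2 on both sides, directly on an atom whose bonds change: C2 is the carbon of the nitrile end on the left and a ring carbon bonded to N6 and C4 on the right.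

The four numbers rest on the structures optimised at B3LYP-D3(BJ)/def2-SVP, on which the harmonic frequencies are computed at the same level; the reaction energies compared come from the single level B3LYP-D3(BJ)/def2-SVP, for the gas phase; both reaction energies are defined alike: the difference between the separate, relaxed molecules of the two sides, with the left-hand side subtracted; reaction energies are ranked with their signs, the more negative being the lower, and not ranked at 1.0 kcal/mol or less apart; zero-point correction means adding, for each molecule, the energy that its harmonic vibrations keep at absolute zero.

In electronic energy, -89.9 kcal/mol is computed as the reaction energy of the hydrogen member, -91.1 kcal/mol as that of the methyl member; the two differ by 1.2 kcal/mol, with the methyl member the lower.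

For the reaction energy in the zero-point-corrected energy the calculation returns -83.9 kcal/mol for the hydrogen member and -85.7 kcal/mol for the methyl member: a difference of 1.8 kcal/mol, and the methyl member lies lower.

Run the methyl member's reaction forwards and the hydrogen member's backwards, on paper: the energy of that exchange is the methyl member's reaction energy less the hydrogen member's.

The shifts from electronic energy to the zero-point-corrected energy are +6.0 kcal/mol (the hydrogen member) and +5.4 kcal/mol (the methyl member); with its sign, the difference is -1.2 kcal/mol before and -1.8 kcal/mol after the change, 0.6 kcal/mol apart.

In this class, where 175 pairs of 187 reactions are counted, this change of the kind of energy shifts a reaction energy by 5.7 kcal/mol and the difference within a pair by 0.1 kcal/mol, median sizes; in eight pairs out of ten the difference changes by at most 0.7 kcal/mol; ranking is possible in electronic energy for 99 pairs: in the zero-point-corrected energy the ranking comes out the same in 93, opposite in none, too close to call in 6; this pair is part of that count.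

Given a further pair from this class, the difference in electronic energy serves as the estimate in the zero-point-corrected energy, to within 0.7 kcal/mol eight times out of ten; the ranking is kept in 93 of 99 ranked pairs; the 0.1 kcal/mol of a difference compares with 5.7 kcal/mol for a reaction energy on its own: at least double; the counts compare one setting with the other and give no verdict on the harmonic treatment.

Carried over unchanged, this pair's difference would be off by 0.6 kcal/mol, within the 0.7 kcal/mol allowed; the ranking is the same both times: the methyl member lies lower in electronic energy and in the zero-point-corrected energy.

How often such an estimate holds was counted on some computed cases of the class; for further cases it may hold less often.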